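`COC(OC)[C@H:3]([CH:5]=[CH2:1])[N+:9](C)(C)[O-:4]>>COC(OC)/[CH:3]=[CH:5]/[CH2:1][O:4][N:9](C)C`

`C[N+:9](C)([C@@H:3](c1ccccc1Cl)[CH:5]=[CH2:1])[O-:4]>>C[N:9](C)[O:4][CH2:1]/[CH:5]=[CH:3]/c1ccccc1Cl`

Taken from left to right as drawn, each of the two reactions is a [2,3]-Meisenheimer rearrangement of an allylic amine oxide.

Both reactions share one reacting core. On the left-hand side, N9 carries two methyl groups and a positive charge, and it is bonded to O4, which carries the negative charge. N9 is also bonded to C3, and C3 bears a vinyl unit: C5 double-bonded to the methylene end C1. On the right-hand side, both formal charges are gone: N9 is a neutral amine nitrogen bonded to O4, and O4 is bonded to C1. The C1-O4 bond is new, and the C3-N9 bond is gone. C1-C5 drops to a single bond, and C5-C3 rises to a double bond.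

The one group that changes stands on C3. In the dimethoxymethyl member, C3 bears a carbon with two methoxy groups. In the 2-chlorophenyl member, C3 bears a benzene ring with chlorine on the ring carbon next to the point of attachment, so the chlorine is further off. On the left-hand side, the group sits on the atom whose bond to N9 breaks. On the right-hand side, it sits on that same C3, now the far end of the double bond from C1.

Lower means more negative or less positive, and a lower member is named only where the two differ by more than 1.0 kcal/mol; at neither level is a structure relaxed again: reactants and products stand as optimised at B3LYP-D3(BJ)/def2-SVP; a reaction energy is, for both members, the difference between the reactant and the product, each at its lowest located minimum, left-hand side subtracted from right-hand side; neither the kind of energy nor the medium changes: each number is an electronic reaction energy in the gas phase.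

The reaction energies at M06-2X/def2-TZVP are -11.4 kcal/mol (the dimethoxymethyl member) and -13.7 kcal/mol (the 2-chlorophenyl member), so that the 2-chlorophenyl member lies 2.3 kcal/mol lower.

At ωB97M-V/def2-TZVP, -11.5 kcal/mol is computed as the reaction energy of the dimethoxymethyl member, -13.3 kcal/mol as that of the 2-chlorophenyl member: a difference of 1.8 kcal/mol, and the 2-chlorophenyl member lies lower.

Subtracting the dimethoxymethyl member's reaction energy from the 2-chlorophenyl member's gives the energy of a formal exchange: the 2-chlorophenyl member's reaction forwards, the dimethoxymethyl member's backwards.

The dimethoxymethyl member's reaction energy shifts by -0.1 kcal/mol between M06-2X/def2-TZVP and ωB97M-V/def2-TZVP; the 2-chlorophenyl member's shifts by +0.4 kcal/mol; the difference between the two changes by 0.5 kcal/mol, from -2.3 kcal/mol to -1.8 kcal/mol.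

Within the class (128 counted pairs from 81 reactions), a reaction energy shifts by 0.8 kcal/mol in the median, a difference by 0.3 kcal/mol (sizes only); eight in ten differences change by 0.5 kcal/mol at most; a lower member is named at M06-2X/def2-TZVP in 79 pairs; at ωB97M-V/def2-TZVP that member stays lower in 72, gives way in none, and the call is too close in 7; this pair was itself counted for the class.

On a further pair from this class, the difference at M06-2X/def2-TZVP serves as the estimate at ωB97M-V/def2-TZVP, to within 0.5 kcal/mol eight times out of ten; the lower member stays the lower in 72 of 79 pairs that can be ranked; a difference changes by 0.3 kcal/mol in the median, a reaction energy on its own shifts by 0.8 kcal/mol: at least twice as much; the counts compare one setting with the other and give no verdict on either level.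

For this pair the rule is off by 0.5 kcal/mol, a miss within the 0.5 kcal/mol that covers eight pairs in ten; the 2-chlorophenyl member stays the lower member, at M06-2X/def2-TZVP and at ωB97M-V/def2-TZVP.

How often such an estimate holds was counted on some computed cases of the class; for further cases it may hold less often.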